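The one bond that has to break in `N#C[C@@H:3]1[C:4](=O)[CH:8]=[C:2]1OC(F)(F)F>>N#C/[CH:3]=[C:2](/OC(F)(F)F)[CH:8]=[C:4]=O` is C4-C3, and no bond between unlinked atoms has to be made. C4-C8 rises to a double bond, C2-C3 rises to a double bond, and C8-C2 drops to a single bond. Reading the left side: a four-membered ring of C2, C3, C4 and C8, with the carbonyl oxygen on C4, the cyano group on C3 and the trifluoromethoxy group on C2. Reading the right side: an open chain running from C3 through C2 and C8 to C4, where C4 carries its oxygen as the end of a ketene unit, and both groups stay on the carbons they started on. The step drawn here, read from left to right, is an electrocyclic ring opening of a cyclobutenone to a vinylketene.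

The saddle point and the minima on both sides were optimised at B3LYP-D3(BJ)/def2-SVP in the gas phase, and every other level here is a single point on those geometries. Questions for these notes: what does each other level do to the barrier of this one saddle point? What number does each level put on the barrier? And what number does each level put on the reaction energy? Convention from here on: unless something else is named, an energy here is an electronic energy at B3LYP-D3(BJ)/def2-SVP in the gas phase, and a barrier is counted from the reactant at its lowest located minimum.

Shifts come ahead of the barriers. Start with the level that swaps the basis set and carries no dispersion term. Set against B3LYP-D3(BJ)/def2-SVP, B3LYP/6-31G(d)//B3LYP-D3(BJ)/def2-SVP moves the barrier, counted from the reactant at its lowest located minimum, by 0.6 kcal/mol, which counts as about the same, both in electronic energy in the gas phase. Next, the level on the same basis set with another functional. Set against B3LYP-D3(BJ)/def2-SVP, PBE0-D3(BJ)/def2-SVP//B3LYP-D3(BJ)/def2-SVP raises the barrier, counted from the reactant at its lowest located minimum, by 3.2 kcal/mol, both in electronic energy in the gas phase. Then the level with another functional and another basis set. Set against B3LYP-D3(BJ)/def2-SVP, ωB97M-V/def2-TZVP//B3LYP-D3(BJ)/def2-SVP raises the barrier, counted from the reactant at its lowest located minimum, by 3.1 kcal/mol, both in electronic energy in the gas phase.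

Now the barriers themselves, with the geometry's own level at the head. In the calculation the step carries an 18.2 kcal/mol barrier in electronic energy above the reactant at its lowest located minimum at B3LYP-D3(BJ)/def2-SVP in the gas phase. The single point with the swapped basis set comes to an 18.8 kcal/mol barrier in electronic energy above the reactant at its lowest located minimum at B3LYP/6-31G(d)//B3LYP-D3(BJ)/def2-SVP in the gas phase. Next in the sequence stands a 21.4 kcal/mol barrier in electronic energy above the reactant at its lowest located minimum at PBE0-D3(BJ)/def2-SVP//B3LYP-D3(BJ)/def2-SVP in the gas phase. The last entry is a 21.4 kcal/mol barrier in electronic energy above the reactant at its lowest located minimum at ωB97M-V/def2-TZVP//B3LYP-D3(BJ)/def2-SVP in the gas phase.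

Product against reactant now, in the same sequence of levels. The step comes with a reaction energy of -10.4 kcal/mol in electronic energy between the separate, relaxed molecules of the two sides at B3LYP-D3(BJ)/def2-SVP in the gas phase. The swapped basis set goes with a reaction energy of -8.7 kcal/mol in electronic energy between the separate, relaxed molecules of the two sides at B3LYP/6-31G(d)//B3LYP-D3(BJ)/def2-SVP in the gas phase. Next comes a reaction energy of -5.3 kcal/mol in electronic energy between the separate, relaxed molecules of the two sides at PBE0-D3(BJ)/def2-SVP//B3LYP-D3(BJ)/def2-SVP in the gas phase. The sequence closes with a reaction energy of -6.7 kcal/mol in electronic energy between the separate, relaxed molecules of the two sides at ωB97M-V/def2-TZVP//B3LYP-D3(BJ)/def2-SVP in the gas phase.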